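Which groups sit on the reacting atoms of `Br[C:4]#[N+:1][O-:6].N#CCOC(=O)[CH:7]=[CH2:8]>>N#CCOC(=O)[C@@H:7]1[O:6][N:1]=[C:4](Br)[CH2:8]1`? In one partner, `[O-:6][N+:1]#[C:4]Br`, a bromine atom sits on C4. C4 is triply bonded to N1, and N1 carries O6; as drawn, N1 has a formal plus charge and O6 a formal minus charge. This partner is a nitrile oxide, a chain of three heavy atoms with the bromine at its carbon end. In the other partner, `[CH2:8]=[CH:7]C(=O)OCC#N`, C7 and C8 share a carbon-carbon double bond. C7 carries one hydrogen and the ester group; C8 is a methylene end with two hydrogens. On the far side of the ester oxygen stands a methylene group bearing a cyano group, and neither of these takes part in any bond change.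

Which atoms join? The chain of C4, N1 and O6 has two ends, C4 and O6, and the double bond has two ends, C7 and C8. The product as drawn, `N#CCOC(=O)[C@H:7]1[CH2:8][C:4](Br)=[N:1][O:6]1`, pairs them in one way. Two bonds form, C4-C8 and O6-C7, so the carbon with the ester group ends up joined to oxygen and the carbon with the bromine to the methylene end.

What does the product look like? It has a five-membered ring, running from C7 through O6, N1, C4 and C8 back to C7. C4 keeps its bromine, and C4-N1 drops to a double bond. C8-C7 drops to a single bond, which leaves C8 a ring methylene and gives C7 four different neighbours: O6, C8, the ester carbon and a hydrogen. The product as drawn bears no formal charges.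

Do both new bonds belong to one step? In the calculation they do: there is one saddle point, at which the reacting atoms form a ring of five atoms, and the ester carbonyl group is s-cis to the reacting C8-C7 double bond.

How high is that saddle point? Each number in a solvent rests on single points at the gas-phase geometries, in electronic energy at B3LYP-D3(BJ)/def2-SVP, and is set against the gas phase; the barrier is counted from the complex of the two partners; up to 0.5 kcal/mol counts as about the same. For this step the calculation finds a barrier of 10.7 kcal/mol in the gas phase.

The conductor-like model lowers the barrier by 1.4 kcal/mol in acetonitrile and lowers it by 0.7 kcal/mol in toluene. SMD lowers the barrier by 2.3 kcal/mol in acetonitrile and lowers it by 1.3 kcal/mol in toluene. Between the conductor-like model and SMD the barrier differs most for acetonitrile: by 0.9 kcal/mol, SMD's being the lower.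

By charge is meant the IAO charge. The labelled atoms are C4, N1 and O6 of the bromine-bearing chain and C7 and C8 of the carbon-carbon double bond; at them C4-C8 and O6-C7 are the new bonds, C4-N1 drops to a double bond and C8-C7 drops to a single bond. Signs aside, the labelled atoms bear 0.21 e less charge at the transition state than at the reactant end of the path. Take 100 steps computed alike whose labelled atoms bear over 0.10 e less charge, signs aside, at the transition state: acetonitrile in the conductor-like model lowers the barrier in 31 of them, leaves it about the same in 36 and raises it in 33; this step is among the 31 with the lower barrier; in SMD acetonitrile lowers this step's barrier.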